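In `COC(=O)[c:8]1c(=O)o[cH:3][cH:7][cH:6]1` the ring carbon C8 bears the ester group and stands next to the ring carbonyl group, while C3 carries the ring oxygen and one hydrogen. Between these two carbons the ring runs through C6 and C7. In `c1csc([CH:1]=[CH2:4])n1` the vinyl carbon C1 bears the thiazole ring, and C4 is a bare methylene end.

The whole step is drawn as `COC(=O)[c:8]1c(=O)o[cH:3][cH:7][cH:6]1.c1csc([CH:1]=[CH2:4])n1>>COC(=O)[C@:8]12C(=O)O[C@H:3]([CH:7]=[CH:6]1)[C@@H:1](c1nccs1)[CH2:4]2`. The step drawn here, read from left to right, is a Diels-Alder reaction of a 2-pyrone with an alkene. Two bonds form, C8-C4 and C3-C1. In the drawn product C6 and C7 are joined by a double bond, the bonds C1-C4, C3-C7 and C6-C8 have become single, and C8 has four carbon neighbours.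

The forecaster reasoned that the ester and the ring carbonyl group would pull density out of the ring. It reasoned that C3 would then be the most electrophilic carbon of the ring. It thought that the thiazole ring could take up charge building at C1. It concluded that the most favourable interaction should pair C1 with C3, but this is probably mistaken: a group that takes up charge at C1 favours attack at the methylene end, C4. The forecaster expected C3-C1 to change before C8-C4. It argued that C8 would lag because it would have to become quaternary. The path should then run in two stages, with C8-C4 closing after the saddle. The forecaster judged that the transition state would be central. It reasoned that the ring would lose its conjugation on the way, and that this loss would keep the barrier up.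

Now to the path itself. Unless something else is named, an energy here is an electronic energy at B3LYP-D3(BJ)/def2-SVP in the gas phase, and a barrier is counted from the complex of the two partners. Bond orders are Wiberg bond orders in the IAO basis.

How many stages does the path have? The blind forecast that the path would run in two stages does not hold: the path has a single stage.

The atoms to watch on the way are C8 and C4 on one side and C3 and C1 on the other. At 50% of the stretch of the path in which the bonds change the electronic energy at B3LYP-D3(BJ)/def2-SVP in the gas phase is 24.1 kcal/mol above the complex of the two partners, with C8-C4 at 2.16 Å (bond order 0.41), C3-C1 at 2.21 Å (0.35).

Where does the transition state lie? The transition state comes at 51% of the stretch of the path in which the bonds change. The blind forecast that the transition state would be central holds: the two forming bonds have made 42% of their change in bond order at the transition state, on average: by that measure (under 40% early, over 60% late) it is central; where it lies on the way, in per cent of the stretch, is another measure.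

And the two forming bonds: one after the other, or side by side? The blind forecast that C3-C1 would change before C8-C4 along the path does not hold: along the path C8-C4 and C3-C1 change together.

How high is the barrier? The calculation gives a 26.0 kcal/mol barrier in electronic energy above the complex of the two partners at ωB97M-V/def2-TZVP//B3LYP-D3(BJ)/def2-SVP in the gas phase. Beside it stands a 24.2 kcal/mol barrier in electronic energy above the complex of the two partners at B3LYP-D3(BJ)/def2-SVP in the gas phase. The blind forecast of 23.0 kcal/mol for the barrier in electronic energy above the complex of the two partners at B3LYP-D3(BJ)/def2-SVP in the gas phase lies 1.2 kcal/mol under the calculated value and counts as a hit.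

The same two bonds, C8-C4 and C3-C1, are the ones to read at the next point. At 97% of the stretch of the path in which the bonds change the electronic energy at B3LYP-D3(BJ)/def2-SVP in the gas phase is 4.2 kcal/mol below the complex of the two partners, with C8-C4 at 1.70 Å (bond order 0.88), C3-C1 at 1.68 Å (0.88). At 97% of that stretch the path is not yet at its end: the energy there lies 8.8 kcal/mol above the minimum at the product end of the path. The calculation has a reaction energy in electronic energy between the minima at the two ends of the path at B3LYP-D3(BJ)/def2-SVP in the gas phase that comes to -13.0 kcal/mol. This step's reaction energy is better taken from ωB97M-V/def2-TZVP, which on the same geometries gives -22.0 kcal/mol.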